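How far along its path does the saddle point of this step lie, and how does that stand among steps of its own kind?

Let us begin with what sits on the reacting atoms in `O=[C:3]=[CH:1]Cl.COC(C)=[C:8]=[O:5]>>CO/C(C)=[C:8]1\[C@H:1](Cl)[C:3](=O)[O:5]1`. The left-hand molecule, `O=[C:3]=[CH:1]Cl`, is chloroketene. Its C1 carries one hydrogen and one chlorine and is doubly bonded to C3. C3 is the central carbon of this ketene, and its other double bond goes to an unlabelled oxygen. The right-hand molecule, `COC(C)=[C:8]=[O:5]`, is a ketene as well. Its central carbon is C8, doubly bonded on one side to O5 and on the other to a carbon that holds a methoxy group and a methyl group. C8 itself carries neither group: both stand one atom away from it. O5 is bonded to C8 alone. So the chlorine sits directly on a reacting atom, while the methoxy and methyl groups sit next to one.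

The step drawn here, read from left to right, is a [2+2] cycloaddition of two ketenes to a 4-alkylidene beta-lactone (the diketene type).

Four atoms take part in the change, C1 and C3 from chloroketene, C8 and O5 from its partner. Two bonds form: C1-C8 is a new carbon-carbon bond, and C3-O5 is a new carbon-oxygen bond. C1-C3 drops to a single bond, and C8-O5 drops to a single bond. Every atom of both molecules ends up in the product, `CO/C(C)=C1/OC(=O)[C@H]1Cl`.

Walk round that product and the structure can be checked atom by atom. C1, C3, O5 and C8 make up a four-membered ring. C1 now has four different neighbours, namely the hydrogen, the chlorine, C3 and C8, and it is drawn with one definite configuration. C3 keeps its doubly bonded oxygen and is now joined to O5 as well, which makes the ring a lactone. O5 has become the ring oxygen between C3 and C8. C8 keeps its double bond to the carbon with the methoxy and methyl groups, and that double bond now stands outside the ring, as the alkylidene of the class name. It too is drawn with one definite geometry.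

What remains is to follow the two new bonds along the path, from the saddle point down to both ends.

A bond's progress is the share made of its change in Wiberg bond order from end to end of the path; the energies, electronic, in the gas phase, at B3LYP-D3(BJ)/def2-SVP, count from the complex of the two partners. 16.6 kcal/mol up to the saddle point, -38.0 kcal/mol from end to end of the path. At the saddle point C1-C8 measures 1.93 Å (bond order 0.43) and C3-O5 measures 2.33 Å (bond order 0.13). The 251 steps of its class, computed alike, have a median of 33% for how far the two forming bonds have come at the saddle point, and eight of ten lie between 26% and 44%; here it is 28% on the mean: this step lies inside that span. Up to a reaction energy of -30.8 kcal/mol, their median, these steps make up the more downhill half, with saddle points at a median of 28%; the other half at 39%: in this class the bonds have come less far at the saddle points of the more downhill steps; this step is of the more downhill half. Three classes, computed alike and ordered by their median reaction energies, each with that median and, behind it, the median of how far the bonds have come at its saddle points: 274 steps of the kind a retro-Diels-Alder loss of dinitrogen from a 3,6-dihydropyridazine to a diene: -31.5 kcal/mol, 38%; this step's own class, 251 steps: -30.8 kcal/mol, 33%; 632 steps of the kind an electrocyclic ring opening of a cyclobutenone to a vinylketene: -1.5 kcal/mol, 59%. Over the steps of this step's class the bond in C1-C8's place is the further along at the saddle point in 97 of every 100, the one in C3-O5's place in 0; in 3 the two are level or no call can be made; in this step C1-C8 is the further along.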